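The bonds to be made and broken can be named from the reaction as drawn, `COC(=O)C[N+:8](=[CH2:6])[O-:9].N#CC[N:1]=[CH2:2]>>COC(=O)C[N:8]1[CH2:6][N:1](CC#N)[CH2:2][O:9]1`: C6-N1 and O9-C2 form, while C6-N8 and N1-C2 each drop to a single bond. As drawn, from left to right, this step is a 1,3-dipolar cycloaddition of a nitrone to an imine.

On the left stand two separate open-chain molecules. The nitrone `[CH2:6]=[N+:8]([O-:9])CC(=O)OC` carries a formal positive charge on N8 and a formal negative charge on O9. Its N8 is double-bonded to the methylene carbon C6 and single-bonded to O9, and its third substituent is a methylene group that bears a methyl ester. The imine `[CH2:2]=[N:1]CC#N` has its double bond between the methylene carbon C2 and N1, and N1 bears a cyanomethyl group. Both C6 and C2 carry two hydrogens on each side of the step. On the right stands one molecule, `COC(=O)C[N:8]1[CH2:6][N:1](CC#N)[CH2:2][O:9]1`, built around a saturated ring of five atoms that runs O9, N8, C6, N1, C2 and closes back on O9. The ester side chain stands on N8 and the cyanomethyl group on N1, both outside the ring. In this ring, N8 and N1 are each bonded to three atoms and are formally neutral, and O9 is formally neutral with two neighbours.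

All energies are electronic energies in the gas phase; one set of geometries, optimised at B3LYP-D3(BJ)/def2-SVP, serves both levels; reaction energies are differences between the separate, relaxed molecules of the two sides. For this step the calculation gives a reaction energy of -21.6 kcal/mol at B3LYP/def2-SVP and of -28.6 kcal/mol at B3LYP-D3(BJ)/def2-SVP; the shift is -7.0 kcal/mol. For this class (73 counted steps), the median shift is -7.5 kcal/mol and eight of ten fall between -8.5 kcal/mol and -6.2 kcal/mol; this step is not among those counted; it lies inside that span. For a further step of this class, the estimate of the reaction energy at B3LYP-D3(BJ)/def2-SVP is the value at B3LYP/def2-SVP less 7.5 kcal/mol, give or take 1.3 kcal/mol (how far that span reaches from its median); the margin is on the shift between the two levels alone, not on how accurate either level is. On this step: -21.6 kcal/mol less 7.5 kcal/mol gives -29.1 kcal/mol; the value computed at B3LYP-D3(BJ)/def2-SVP is -28.6 kcal/mol; the two values lie 0.5 kcal/mol apart, inside the margin; the rule aside, 7.0 kcal/mol separates the value at B3LYP/def2-SVP from the value at B3LYP-D3(BJ)/def2-SVP.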